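The forecaster could see the structures, the bonds that change, the level and the medium, and it could see no number of the calculation. From that alone it could reason toward a barrier, toward the lengths of the two changing bonds and toward the look of the transition state. The step as drawn is `C[B-:7](C)([CH2:8][CH:2]=[CH2:6])[NH+:3]=[CH2:9]>>C[B:7](C)[NH:3][CH2:9][CH2:6][CH:2]=[CH2:8]`. As drawn, from left to right, this step is a transfer of the allyl group from boron to the imine carbon within the adduct of an allylborane with an imine, over a ring of six, giving an aminoborane.

Read along the left side, boron B7 carries four groups: two methyl groups, the allyl chain through C8, and nitrogen N3. The boron bears a formal negative charge and the nitrogen a formal positive charge. N3 is doubly bonded to C9, a methylene end, and it also carries one hydrogen. In the allyl chain C8 is joined by a single bond to C2, and C2 is doubly bonded to the terminal carbon C6. Walking from C6 through C2, C8, B7 and N3 to C9 gives a chain of six atoms, and its two ends are the atoms that must meet. On the right side C6-C9 is the new bond and C8-B7 is lost, so boron keeps three groups: two methyl groups and N3. C2-C8 rises to a double bond. C6-C2 drops to a single bond, and N3-C9 drops to a single bond. The product carries no formal charges, and C8 is the methylene end of a terminal alkene.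

The forecaster reasoned that a weak boron-carbon bond would be exchanged for a strong carbon-carbon bond. It expected a large driving force from that exchange and from the neutralising of the two charges. Such a step should have an early transition state. At that point the forming C6-C9 bond should still be long, and C8-B7 should be stretched only modestly from its normal length. The forecaster judged the imine carbon to be highly electrophilic and the allyl terminus to be nucleophilic. The forecaster concluded that this pairing would lower the barrier of the shift.

How high is the climb in the calculation? What follows is electronic energy at ωB97M-V/def2-TZVP on geometries from B3LYP-D3(BJ)/def2-SVP in the gas phase wherever nothing else is named, with each barrier counted from the reactant at its lowest located minimum. The overall change comes to a -32.1 kcal/mol reaction energy in electronic energy between the separate, relaxed molecules of the two sides at ωB97M-V/def2-TZVP//B3LYP-D3(BJ)/def2-SVP in the gas phase. For the climb itself, with the saddle point and the minima on both sides kept as optimised at B3LYP-D3(BJ)/def2-SVP, the barrier in electronic energy above the reactant at its lowest located minimum in the gas phase comes to 9.3 kcal/mol at B3LYP-D3(BJ)/def2-SVP, 12.0 kcal/mol at M06-2X/6-31G(d), 9.5 kcal/mol at PBE0-D3(BJ)/def2-SVP, 13.3 kcal/mol at ωB97X-D/def2-TZVP and 13.7 kcal/mol at ωB97M-V/def2-TZVP. The blind forecast of 15.0 kcal/mol for the barrier in electronic energy above the reactant at its lowest located minimum at ωB97M-V/def2-TZVP//B3LYP-D3(BJ)/def2-SVP in the gas phase was 1.3 kcal/mol too high, which counts as a hit.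

The saddle point on this path carries a single imaginary frequency of 353i cm-1, and its six reacting atoms lie roughly as in the boat form of cyclohexane. For the new bond, the calculation has C6-C9 at 1.54 Å at the product end of the path and C6-C9 at 2.33 Å at the transition state. The forecast of 2.30 Å for C6-C9 was 0.03 Å too short, which counts as a hit. For the bond to boron, the computed structures have C8-B7 at 1.67 Å at the reactant end of the path and C8-B7 at 1.98 Å at the transition state. The forecast of 1.80 Å for C8-B7 was 0.18 Å too short.

By bond order is meant the Wiberg bond order in the IAO basis, by charge the IAO charge, at B3LYP-D3(BJ)/def2-SVP. The two bonds drawn as forming and breaking stand at a C6-C9 bond order of 0.31 at the transition state and a C8-B7 bond order of 0.52. Around the ring the calculation places a C2-C8 bond order of 1.33, a C6-C2 bond order of 1.56 and an N3-C9 bond order of 1.52. Between boron and nitrogen stands a B7-N3 bond order of 0.96. Along the path the bonds change in one stage. C6-C9 makes up 58% of the stretching of the two forming and breaking bonds in the imaginary mode, and C8-B7 makes up 42% of the stretching of the two forming and breaking bonds in the imaginary mode. The saddle point also has a synchronicity of 0.89 at the transition state. C6-C9 stands at 31% of its change in bond order at the transition state, and C8-B7 stands at 38% of its change in bond order. On average the two forming and breaking bonds stand at 35% of their change in bond order. The blind forecast that the transition state would be early holds: the transition state is early.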